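Notes for later, one step, read from the structures. Start at the reactant end of the path, before any bond has started to change. The whole step as drawn: `COc1cccc(-c2ccc(-[c:3]3[n:7][s:2][c:6](=O)[o:4]3)o2)c1>>COc1cccc(-c2ccc([C:3]#[N+:7][S-:2])o2)c1.O=[C:6]=[O:4]`. The step drawn here, read from left to right, is a loss of carbon dioxide from a 1,3,4-oxathiazol-2-one to a nitrile sulfide.

Go through the reactant `COc1cccc(-c2ccc(-[c:3]3[n:7][s:2][c:6](=O)[o:4]3)o2)c1` atom by atom. The heterocycle has five ring atoms; going round, they are C3, N7, S2, C6 and O4, and then back to C3. C6 carries a carbonyl oxygen outside the ring. That oxygen has no label of its own, and it stays on C6 on both sides of the arrow. C3 carries the one carbon substituent of this ring, a furan, joined through a furan carbon that stands next to the furan oxygen. N7, S2 and O4 carry nothing beyond their two ring neighbours. The other furan carbon next to the furan oxygen bears a phenyl ring, and that phenyl ring has a methoxy group meta to the link. The furan and the methoxyphenyl part are drawn the same on both sides.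

On the right there are two molecules. `COc1cccc(-c2ccc([C:3]#[N+:7][S-:2])o2)c1` is the nitrile sulfide: the furan now ends in the open chain C3, N7, S2, with a formal positive charge on N7 and a formal negative charge on S2. `O=[C:6]=[O:4]` is carbon dioxide, built from C6, O4 and the carbonyl oxygen.

Now the bookkeeping. Two bonds break, and both lie in the ring. C3-O4 breaks between the furan-bearing carbon and the ring oxygen. S2-C6 breaks between the sulfur and the carbonyl carbon. Cutting both splits the ring into two parts: one holds C3, N7 and S2, the other holds C6 and O4. No bond forms between atoms that were apart in the reactant. The remaining changes are in bond order. C6-O4 rises to a double bond. C3-N7 goes from a ring bond to the triple bond drawn in the nitrile sulfide. The nitrogen-sulfur bond stays in place, and S2 ends with N7 as its one neighbour.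

What I want from the path: where along it does the saddle point lie, and how do the two breaking bonds stand there?

Counted from the minimum at the reactant end of the path, the energies are electronic, at B3LYP-D3(BJ)/def2-SVP in the gas phase; how far a bond has come is measured by the share made of its change in Wiberg bond order from end to end of the path. The step has a barrier of 34.9 kcal/mol and a reaction energy of +7.8 kcal/mol. The saddle point has C3-O4 at 2.04 Å (bond order 0.28) and S2-C6 at 2.17 Å (bond order 0.54). On the mean the two breaking bonds have come 61% of their way at the saddle point; the 44 steps of its class computed alike show a median of 62%, eight of ten between 61% and 63%: this step lies at the lower edge of that span, within a point of its end. Of these steps the half with a reaction energy of +8.6 kcal/mol or under has its saddle points at a median of 62%, the other half at 62%: within a point of each other: in this class the two halves do not part; this step is of the less uphill half. Its class beside two others computed alike, in the order of their median reaction energies; each gives that median and the median of how far the bonds have come at the saddle points: a 1,3-dipolar cycloaddition of a nitrile oxide to an alkene, 1,461 steps: -34.6 kcal/mol, 26%; a six-electron ring closure of a dienylketene to a cyclohexa-2,4-dienone, 94 steps: -28.2 kcal/mol, 28%; this step's class, 44 steps: +8.6 kcal/mol, 62%. Over the steps of this step's class the bond in C3-O4's place is the further along at the saddle point in 100 of every 100, the one in S2-C6's place in 0; in 0 the two are level or no call can be made; in this step C3-O4 is the further along. A next step of this step's class has one point to allow for around the class's median: eight of ten or more of its steps keep within that. On the same geometries the more reliable ωB97M-V/def2-TZVP gives this step a barrier of 42.6 kcal/mol and a reaction energy of +17.8 kcal/mol. At ωB97M-V/def2-TZVP the median reaction energy for this step's class would be about +18 kcal/mol in place of +8.6 kcal/mol. At ωB97M-V/def2-TZVP the median reaction energy for the 1,3-dipolar cycloaddition of a nitrile oxide to an alkene would be about -45 kcal/mol in place of -34.6 kcal/mol.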